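The bonds that have to be broken in `CO[C:4]1=[C:9](c2ccccn2)[CH2:1][S:2](=O)(=O)[CH2:3]1>>CO[C:4]([C:9](c1ccccn1)=[CH2:1])=[CH2:3].O=[S:2]=O` are C1-S2 and C3-S2. Nothing has to be made in the sense of a link between atoms that were apart: every carbon-carbon connection of the product already stands in the reactant, and what changes among those connections is their order.

The reactant `CO[C:4]1=[C:9](c2ccccn2)[CH2:1][S:2](=O)(=O)[CH2:3]1` is a five-membered ring of C1, S2, C3, C4 and C9. The sulfur S2 carries two oxygen atoms and stands between the methylene carbons C1 and C3. C4 and C9 are joined by the double bond of the ring; C4 bears the methoxy group, and C9 bears a pyridyl group attached through the carbon next to its nitrogen. S2 has no bonds to carbon other than the two named, so breaking C1-S2 and C3-S2 releases S2 with its oxygen atoms as `O=S=O`.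

What remains of the ring is an open chain of four carbons in the sequence C1, C9, C4, C3. The end atoms C1 and C3 now have no partner but their neighbours in this chain. C1-C9 rises to a double bond, C4-C3 rises to a double bond, and C9-C4 drops to a single bond. The product `[CH2:3]=[C:4](OC)[C:9](=[CH2:1])c1ccccn1` is therefore a diene with methylene ends C1 and C3, the pyridyl group on C9 and the methoxy group on C4. The carbon skeleton starts with one carbon-carbon double bond and ends with two. How high is the barrier for this change?

Each number in a solvent rests on single points at the gas-phase geometries, in electronic energy at B3LYP-D3(BJ)/def2-SVP, and is set against the gas phase; the barrier is counted from the minimum at the reactant end of the path; up to 0.5 kcal/mol counts as about the same. For this step the calculation finds a barrier of 20.8 kcal/mol in the gas phase. The pyridyl group stays on C9 and the methoxy group stays on C4 from one end of the step to the other. With the conductor-like model, acetonitrile raises the barrier by 0.8 kcal/mol; toluene raises it by 0.6 kcal/mol. With SMD, acetonitrile raises the barrier by 1.2 kcal/mol; toluene raises it by 1.0 kcal/mol. S2 keeps both of its oxygen atoms in `O=[S:2]=O`. Which of the two continuum models is used, the conductor-like one or SMD, moves the barrier by no more than 0.5 kcal/mol for either solvent. The charges are IAO charges. The labelled atoms are the methylene carbons C1 and C3, the sulfur S2 and the ring carbons C4 and C9, and at them C1-S2 and C3-S2 break, C1-C9 and C4-C3 rise to double bonds, and C9-C4 drops to a single bond. At the transition state the labelled atoms bear 0.58 e less charge, signs aside, than at the reactant end of the path. Take 100 steps computed alike whose labelled atoms bear over 0.10 e less charge, signs aside, at the transition state: acetonitrile in the conductor-like model lowers the barrier in 31 of them, leaves it about the same in 35 and raises it in 34; this step is among the 34 with the higher barrier; in SMD acetonitrile raises this step's barrier. B3LYP-D3(BJ)/def2-SVP puts this step's gas-phase barrier too low: on the same geometries ωB97M-V/def2-TZVP gives 34.2 kcal/mol.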